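The starting structure, `COC(OC)C1=C[C@@H](C)N=NC1`, is a six-membered ring that contains a nitrogen-nitrogen double bond. With labels, `COC(OC)[C:3]1=[CH:7][C@@H:5](C)[N:9]=[N:6][CH2:1]1`, the ring runs C3, C7, C5, N9, N6, C1 and back to C3. C3 carries the dimethoxymethyl group and is joined to C7 by the drawn carbon-carbon double bond. C5, next to C7, carries a methyl group and one hydrogen and is bonded to N9. C1 is a methylene between C3 and N6, with no other substituent. Of the two carbons bonded to nitrogen, one bears the methyl group and the other bears only hydrogens.

Both paths break C5-N9 and C1-N6 in one reaction, `COC(OC)[C:3]1=[CH:7][C@@H:5](C)[N:9]=[N:6][CH2:1]1>>COC(OC)[C:3](/[CH:7]=[CH:5]\C)=[CH2:1].[N:9]#[N:6]`. C5-C7 rises to a double bond, C3-C1 rises to a double bond, and C7-C3 drops to a single bond. N6-N9 rises to a triple bond, and dinitrogen leaves. The two paths go by the geometry about C5-C7: the Z-alkene path ends in `C=C(/C=C\C)C(OC)OC` and the E-alkene path ends in `C=C(/C=C/C)C(OC)OC`, each beside dinitrogen.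

The forecaster reasoned that the acetal group on C3 would be too remote from C5 to tell the two paths apart. It reasoned that the choice would rest on the methyl group alone. The forecaster pictured a boat-like transition structure with the forming diene held in a folded arrangement. A pseudo-equatorial methyl would rotate outward as C5 flattened and would give the E-alkene. A pseudo-axial methyl would swing inward and would give the Z-alkene. There it should press against the hydrogen on C1 and the departing nitrogen. The forecaster argued that the reactant would prefer the methyl pseudo-equatorial. The Z-alkene path would then have to start from a less favourable conformer and pass a more tightly packed saddle point. The forecaster expected that the E-alkene path would have the lower barrier, and it guessed a figure for the gap between the two.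

Energies are given in electronic energy at ωB97M-V/def2-TZVP//B3LYP-D3(BJ)/def2-SVP in the gas phase, unless something else is named, and a barrier is counted from the reactant at its lowest located minimum. The blind forecast that the E-alkene path would have the lower barrier holds: the barrier in electronic energy above the reactant at its lowest located minimum at ωB97M-V/def2-TZVP//B3LYP-D3(BJ)/def2-SVP in the gas phase on the Z-alkene path, 18.2 kcal/mol, is higher than that on the E-alkene path, 12.3 kcal/mol. On the size of the gap, the blind forecast of 3.0 kcal/mol for the gap by which the E-alkene path would lie below the other, both barriers taken in electronic energy above the reactant at its lowest located minimum at ωB97M-V/def2-TZVP//B3LYP-D3(BJ)/def2-SVP in the gas phase, came out 2.9 kcal/mol too small. The E-alkene path is favoured over the Z-alkene path, of the paths computed, and the barrier in electronic energy above the reactant at its lowest located minimum at ωB97M-V/def2-TZVP//B3LYP-D3(BJ)/def2-SVP in the gas phase of the E-alkene path lies 5.9 kcal/mol below that of the Z-alkene path. The geometry optimisation supplies a further pair of barriers: the barrier in electronic energy above the reactant at its lowest located minimum at B3LYP-D3(BJ)/def2-SVP in the gas phase on the Z-alkene path, 13.7 kcal/mol, is higher than that on the E-alkene path, 8.4 kcal/mol. Next come the product sides. The reaction energy in electronic energy between the separate, relaxed molecules of the two sides at ωB97M-V/def2-TZVP//B3LYP-D3(BJ)/def2-SVP in the gas phase on the Z-alkene path, -33.1 kcal/mol, and that on the E-alkene path, -33.9 kcal/mol, are about the same.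

The transition states remain to be compared bond by bond. By bond order is meant the Wiberg bond order in the IAO basis, at B3LYP-D3(BJ)/def2-SVP. The two paths are about the same in the C5-N9 distance and the share of its change in bond order that C5-N9 has made, all at the transition state. Each path has its own balance between the two breaking bonds. C5-N9 at the Z-alkene transition state, 1.86 Å, and C1-N6, 1.84 Å, are about the same, and C5-N9 and C1-N6 are about equally far along at the Z-alkene transition state. C1-N6 at the E-alkene transition state, 1.78 Å, is shorter than C5-N9, 1.86 Å. Across the two paths, the contrast sits in C1-N6. C1-N6 at the Z-alkene transition state, 1.84 Å, is longer than that bond at the E-alkene transition state, 1.78 Å. Bond order gives a further measure: the share of its change in bond order that C1-N6 has made at the Z-alkene transition state, 41%, is larger than that at the E-alkene transition state, 34%.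

Does the C1-N6 distance at the transition state go along with the barrier in this pair?

In this pair the lower barrier in electronic energy above the reactant at its lowest located minimum at ωB97M-V/def2-TZVP//B3LYP-D3(BJ)/def2-SVP in the gas phase goes with the shorter C1-N6 distance at the transition state.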